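Two bonds have to change in `C/[N:1]=[CH:4]/[O:2][C:7](=O)C1CCC1>>C[N:1]([CH:4]=[O:2])[C:7](=O)C1CCC1`: N1-C7 forms and O2-C7 breaks. As drawn, from left to right, this step is a Mumm rearrangement. In the reactant, C7 is bonded to O2, to its own carbonyl oxygen and to a carbon of the four-membered ring, while N1 carries a methyl group and a double bond to C4, and C4 is bonded to O2. In the product, N1 has three carbon neighbours: the methyl carbon, C4 and C7. C4-O2 rises to a double bond, and C4-N1 drops to a single bond.

How high is the saddle point between these two ends? And how far does the figure depend on what is quoted: the kind of energy, the level of theory, the medium?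

The level is ωB97M-V/def2-TZVP//B3LYP-D3(BJ)/def2-SVP in the gas phase and the energies are given in electronic energy, unless something else is named; a barrier is counted from the reactant at its lowest located minimum. On that footing, the calculation finds a 20.6 kcal/mol barrier in electronic energy above the reactant at its lowest located minimum at ωB97M-V/def2-TZVP//B3LYP-D3(BJ)/def2-SVP in the gas phase.

The bare electronic energy is one kind of energy among several. Zero-point energy brings a 19.7 kcal/mol barrier in electronic energy with zero-point energy above the reactant at its lowest located minimum at ωB97M-V/def2-TZVP//B3LYP-D3(BJ)/def2-SVP in the gas phase. Going from electronic energy to electronic energy with zero-point energy at B3LYP-D3(BJ)/def2-SVP in the gas phase moves the barrier, counted from the reactant at its lowest located minimum, by 0.9 kcal/mol, which counts as about the same. Enthalpy is the next kind, with a 19.5 kcal/mol barrier in enthalpy above the reactant at its lowest located minimum at ωB97M-V/def2-TZVP//B3LYP-D3(BJ)/def2-SVP in the gas phase. Going from electronic energy to enthalpy at B3LYP-D3(BJ)/def2-SVP in the gas phase lowers the barrier, counted from the reactant at its lowest located minimum, by 1.1 kcal/mol. Free energy comes next, with a 20.0 kcal/mol barrier in free energy (harmonic, 1 atm) above the reactant at its lowest located minimum at ωB97M-V/def2-TZVP//B3LYP-D3(BJ)/def2-SVP in the gas phase. Going from electronic energy to free energy (harmonic, 1 atm) at B3LYP-D3(BJ)/def2-SVP in the gas phase moves the barrier, counted from the reactant at its lowest located minimum, by 0.6 kcal/mol, which counts as about the same. The treatment of the low modes is a further choice, and it yields a 20.0 kcal/mol barrier in free energy (low modes after Grimme, 1 atm) above the reactant at its lowest located minimum at ωB97M-V/def2-TZVP//B3LYP-D3(BJ)/def2-SVP in the gas phase. For a dissolved species, the standard state is the reference concentration at which its free energy is quoted. That choice gives a 20.0 kcal/mol barrier in free energy (harmonic, 1 M) above the reactant at its lowest located minimum at ωB97M-V/def2-TZVP//B3LYP-D3(BJ)/def2-SVP in the gas phase, and with the low modes treated as before, a 20.0 kcal/mol barrier in free energy (low modes after Grimme, 1 M) above the reactant at its lowest located minimum at ωB97M-V/def2-TZVP//B3LYP-D3(BJ)/def2-SVP in the gas phase.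

The geometries can stay as they are while the energy is taken anew with other functionals and basis sets. On the geometries optimised at B3LYP-D3(BJ)/def2-SVP, the saddle point's and those of the minima on both sides, the barrier in electronic energy above the reactant at its lowest located minimum in the gas phase comes to 19.1 kcal/mol at B3LYP-D3(BJ)/def2-SVP, 19.2 kcal/mol at B3LYP/6-31G(d), 18.2 kcal/mol at B3LYP-D3(BJ)/def2-TZVP and 20.6 kcal/mol at ωB97M-V/def2-TZVP. Two of these can be placed beside the level of the geometries. Set against B3LYP-D3(BJ)/def2-SVP, B3LYP/6-31G(d)//B3LYP-D3(BJ)/def2-SVP moves the barrier, counted from the reactant at its lowest located minimum, by 0.1 kcal/mol, which counts as about the same, both in electronic energy in the gas phase. Set against B3LYP-D3(BJ)/def2-SVP, B3LYP-D3(BJ)/def2-TZVP//B3LYP-D3(BJ)/def2-SVP moves the barrier, counted from the reactant at its lowest located minimum, by 0.9 kcal/mol, which counts as about the same, both in electronic energy in the gas phase.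

The medium comes last, through two continuum models for each of two solvents. Going from the gas phase to a conductor-like polarizable continuum model of acetonitrile at B3LYP-D3(BJ)/def2-SVP, in electronic energy, lowers the barrier, counted from the reactant at its lowest located minimum, by 1.1 kcal/mol, and going from the gas phase to the SMD (solvation model based on density) continuum model of acetonitrile at B3LYP-D3(BJ)/def2-SVP, in electronic energy, lowers the barrier, counted from the reactant at its lowest located minimum, by 1.1 kcal/mol. Going from the gas phase to a conductor-like polarizable continuum model of toluene at B3LYP-D3(BJ)/def2-SVP, in electronic energy, moves the barrier, counted from the reactant at its lowest located minimum, by 0.5 kcal/mol, which counts as about the same, and going from the gas phase to the SMD (solvation model based on density) continuum model of toluene at B3LYP-D3(BJ)/def2-SVP, in electronic energy, moves the barrier, counted from the reactant at its lowest located minimum, by 1.0 kcal/mol, which counts as about the same.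

Beyond the saddle point lies the product. The step shows a reaction energy of -21.5 kcal/mol in electronic energy between the minima at the two ends of the path at B3LYP-D3(BJ)/def2-SVP in the gas phase. The step ends with a reaction energy of -19.0 kcal/mol in electronic energy between the minima at the two ends of the path at ωB97M-V/def2-TZVP//B3LYP-D3(BJ)/def2-SVP in the gas phase.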